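Let us read the groups off the drawing: `CN(C)C(=O)[c:9]1[cH:11]cc[c:7]([O:2][CH2:3][CH:10]=[CH2:5])[cH:4]1>>CN(C)C(=O)[C:9]1=[CH:11]C=C[C:7](=[O:2])[C@@H:4]1[CH2:5][CH:10]=[CH2:3]`. C7 of the six-membered carbon ring carries O2, and O2 carries the allyl chain C3, C10, C5, with C5 as its methylene end. C4 is a ring carbon bearing hydrogen, and it stands between C7 and C9. C9 carries the dimethylamide group, and C11 is the other ring neighbour of C9.

Across the arrow, C4-C5 forms and O2-C3 breaks. C7-O2 rises to a double bond and C3-C10 rises to a double bond, while C10-C5 drops to a single bond. In the ring, C4-C7 and C9-C4 drop to single bonds, and C11-C9 rises to a double bond. C4 keeps its hydrogen and now carries the allyl chain through C5. The dimethylamide group stays on C9.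

As drawn, from left to right, this step is a Claisen-type [3,3]-sigmatropic rearrangement of an allyl vinyl or allyl aryl ether, sulfide or amine.

The saddle point and the minima on both sides were optimised at B3LYP-D3(BJ)/def2-SVP in the gas phase, and every other level is a single point on those geometries. At the saddle point, six of the labelled atoms form a ring, and they lie roughly as in the boat form of cyclohexane. How high is this saddle point at each level? What reaction energy does each level give? And how far does each barrier lie from the one at the geometry's own level?

Before any energy goes on the board: unless the sentence names something else, read every energy as electronic energy at B3LYP-D3(BJ)/def2-SVP in the gas phase and every barrier as measured from the reactant at its lowest located minimum. Level after level on the same structures (the saddle point and the minima on both sides, from B3LYP-D3(BJ)/def2-SVP), the barrier in electronic energy above the reactant at its lowest located minimum in the gas phase reads 35.1 kcal/mol at B3LYP-D3(BJ)/def2-SVP, 34.0 kcal/mol at B3LYP-D3(BJ)/6-31G(d), 44.1 kcal/mol at M06-2X/6-31G(d), 43.7 kcal/mol at M06-2X/def2-TZVP, 37.7 kcal/mol at PBE0-D3(BJ)/def2-TZVP and 42.3 kcal/mol at ωB97X-D/def2-TZVP.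

Now the reaction energies, in the same order of levels. We begin with a 7.5 kcal/mol reaction energy at B3LYP-D3(BJ)/def2-SVP in the gas phase, in electronic energy, between the reactant and the product, each at its lowest located minimum. Next we write a 7.2 kcal/mol reaction energy at B3LYP-D3(BJ)/6-31G(d)//B3LYP-D3(BJ)/def2-SVP in the gas phase, in electronic energy, between the reactant and the product, each at its lowest located minimum. Then come a 9.6 kcal/mol reaction energy at M06-2X/6-31G(d)//B3LYP-D3(BJ)/def2-SVP in the gas phase, in electronic energy, between the reactant and the product, each at its lowest located minimum and a 10.0 kcal/mol reaction energy at M06-2X/def2-TZVP//B3LYP-D3(BJ)/def2-SVP in the gas phase, in electronic energy, between the reactant and the product, each at its lowest located minimum. The row ends with a 7.7 kcal/mol reaction energy at PBE0-D3(BJ)/def2-TZVP//B3LYP-D3(BJ)/def2-SVP in the gas phase, in electronic energy, between the reactant and the product, each at its lowest located minimum and a 6.6 kcal/mol reaction energy at ωB97X-D/def2-TZVP//B3LYP-D3(BJ)/def2-SVP in the gas phase, in electronic energy, between the reactant and the product, each at its lowest located minimum.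

Now the shifts of the barrier against the geometry's own level, in that same order. To begin, in electronic energy in the gas phase, the change from B3LYP-D3(BJ)/def2-SVP to B3LYP-D3(BJ)/6-31G(d)//B3LYP-D3(BJ)/def2-SVP lowers the barrier, counted from the reactant at its lowest located minimum, by 1.1 kcal/mol. Next, in electronic energy in the gas phase, the change from B3LYP-D3(BJ)/def2-SVP to M06-2X/6-31G(d)//B3LYP-D3(BJ)/def2-SVP raises the barrier, counted from the reactant at its lowest located minimum, by 9.0 kcal/mol. Then, in electronic energy in the gas phase, the change from B3LYP-D3(BJ)/def2-SVP to M06-2X/def2-TZVP//B3LYP-D3(BJ)/def2-SVP raises the barrier, counted from the reactant at its lowest located minimum, by 8.6 kcal/mol. After that, in electronic energy in the gas phase, the change from B3LYP-D3(BJ)/def2-SVP to PBE0-D3(BJ)/def2-TZVP//B3LYP-D3(BJ)/def2-SVP raises the barrier, counted from the reactant at its lowest located minimum, by 2.6 kcal/mol. To close, in electronic energy in the gas phase, the change from B3LYP-D3(BJ)/def2-SVP to ωB97X-D/def2-TZVP//B3LYP-D3(BJ)/def2-SVP raises the barrier, counted from the reactant at its lowest located minimum, by 7.2 kcal/mol.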